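`COC(=O)C[C@@H:4](C)[c:7]1[n:5][o:1][c:8](=O)[o:3]1>>COC(=O)C[C@@H:4](C)[N:5]=[C:7]=[O:3].O=[C:8]=[O:1]`

`CC[C@@H:4](C)[c:7]1[n:5][o:1][c:8](=O)[o:3]1>>CC[C@@H:4](C)[N:5]=[C:7]=[O:3].O=[C:8]=[O:1]`

The two reactions drawn here belong to one class: read from left to right, each is a loss of carbon dioxide from a dioxazolone to an isocyanate (the Lossen type).

The single change between the two structures is the group on C4: the (methoxycarbonyl)methyl member carries a methyl ester joined through a methylene carbon, and the ethyl member carries an ethyl group in that position. In both members C4 also bears a hydrogen atom and a methyl group, and it is joined to C7 of a five-membered ring. That ring runs from C7 through N5, O1, C8 and O3 back to C7, and C8 carries an exocyclic carbonyl oxygen. In both reactions C4-N5 forms, and C4-C7, N5-O1 and C8-O3 break. C7-O3 rises to a double bond, and O1-C8 rises to a double bond as well. The changed group stands directly on C4, an atom that gains one bond and loses another; none of the group's own bonds is drawn as changing. The products are carbon dioxide, built from C8, O1 and the exocyclic oxygen, and an isocyanate, in which C4 is bonded to N5 and the atoms N5, C7 and O3 form a chain linked by double bonds. The changed group stays on C4 in each isocyanate.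

Both kinds of energy are computed on one set of geometries, optimised at B3LYP-D3(BJ)/def2-SVP, with the harmonic frequencies from there; the barriers are given at B3LYP-D3(BJ)/def2-SVP, in the gas phase, all of them; both members' barriers are counted from the reactant at its lowest located minimum; a gap is called only where it is larger than 1.0 kcal/mol; 298.15 K and 1 atm, ideal gas, are the conditions of the free energies.

In electronic energy, the (methoxycarbonyl)methyl member has a barrier of 38.2 kcal/mol and the ethyl member one of 36.8 kcal/mol; the gap is 1.4 kcal/mol, and the lower barrier is the ethyl member's.

The barriers in free energy are 34.9 kcal/mol for the (methoxycarbonyl)methyl member and 32.9 kcal/mol for the ethyl member: the two lie 2.0 kcal/mol apart, and the ethyl member has the lower barrier.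

From electronic energy to free energy the (methoxycarbonyl)methyl member's barrier moves by -3.3 kcal/mol and the ethyl member's by -3.9 kcal/mol; the gap between the two, counted as the ethyl member's barrier less the (methoxycarbonyl)methyl member's, changes from -1.4 kcal/mol to -2.0 kcal/mol, by 0.6 kcal/mol.

Across 269 counted pairs of 190 reactions in this class, barriers move by 4.3 kcal/mol in the median, gaps by 0.2 kcal/mol, each taken without its sign; in eight of ten pairs the gap moves by 0.5 kcal/mol at most; of the 63 pairs whose gap is called in electronic energy, the order in free energy is the same in 36, the reverse in none and too close to call in 27; this pair is one of those counted.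

As for a further pair of this class, the gap in free energy is estimated as the gap in electronic energy, plus or minus 0.5 kcal/mol in eight cases of ten; a barrier by itself moves by 4.3 kcal/mol in the median, at least twice as far as a gap (0.2 kcal/mol); these numbers leave aside how near the harmonic treatment comes to the truth.

This pair's gap moves by 0.6 kcal/mol, beyond the allowance of 0.5 kcal/mol; the pair's order holds: the ethyl member has the lower barrier in electronic energy and in free energy.

How often such an estimate holds was counted on some computed cases of the class; for further cases it may hold less often.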